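Start with the groups at the reacting atoms, and read them off the reaction as drawn: `Brc1ccc([N+:8]([BH3-:9])=[CH2:5])cc1>>Brc1ccc([N:8]([BH2:9])[CH3:5])cc1`. As drawn, from left to right, this step is a hydride shift from boron to carbon in the Lewis adduct of a borane and an imine. The step starts from the Lewis adduct of the borane and the imine, and the B-N bond stays; the saddle point and the path are computed here for that adduct alone, in the gas phase.

What do you see on the left? You see one molecule, the adduct, and it carries two formal charges. B9 is a boron with three hydrogens, drawn with a formal negative charge. N8 is drawn with a formal positive charge and bears a bromophenyl ring, with the bromine at the ring position opposite N8. C5 is a methylene end, double-bonded to N8, and it has two hydrogens.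

Where is the hydrogen that reacts? It is H9, one of the three on B9.

And what do you see on the right? Again you see one molecule, this time `[BH2:9][N:8]([CH3:5])c1ccc(Br)cc1`, with no formal charge on any atom. C5 is now a methyl group, and B9 has two hydrogens left.

Which bond is new on the product side? C5-H9 forms, joining the former methylene carbon to H9. Which bond is gone? B9-H9 breaks, and it is the one bond lost. What happens between C5 and N8? C5-N8 drops to a single bond.

For both reaction energies the reactant side's energy is taken off the product side's: a difference between the reactant and the product, each at its lowest located minimum; the class is one in which one molecule becomes another; the level is B3LYP-D3(BJ)/def2-SVP in the gas phase, for geometries and harmonic frequencies too. For this step the calculation gives a reaction energy of -32.4 kcal/mol in electronic energy and of -30.2 kcal/mol with zero-point energy: its correction is +2.2 kcal/mol. Zero-point energy is what vibrations hold even at absolute zero, and the correction is its change from the reactant side to the product side; no molecule is gained or lost here, so the correction reflects stiffer or softer vibrations, not more or fewer of them. Over 17,607 computed steps of every class in which one molecule becomes another (up to 26 non-hydrogen atoms), the corrections have 0.0 kcal/mol as their median, and four in five of them lie from -0.9 kcal/mol to +1.9 kcal/mol; for a step whose class is not counted, that gives the rule by the count of molecules: the electronic reaction energy as it stands, margin 1.9 kcal/mol. Within the class, over 108 counted steps, the correction has its median at +1.9 kcal/mol; +1.1 kcal/mol to +2.8 kcal/mol holds four of five; this step's own correction lies inside that range. On a further step of the class the estimate of the reaction energy with zero-point energy is its electronic reaction energy plus 1.9 kcal/mol, with a margin of 0.9 kcal/mol, that range's farthest reach from its median, which covers at least four in five of the counted steps; the two margins come from how far the corrections scatter; the error of the level itself is in neither. This step by the count of molecules: -32.4 kcal/mol unchanged, against -30.2 kcal/mol from the calculation, a gap of 2.2 kcal/mol, outside the count's margin of 1.9 kcal/mol. With the class's median instead, -32.4 kcal/mol plus 1.9 kcal/mol makes -30.5 kcal/mol, 0.3 kcal/mol away from the computed -30.2 kcal/mol, inside the class's margin of 0.9 kcal/mol; of the two the class's rule lands nearer.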